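The bonds at issue are those of `CN(Cc1sc(c(n1)C)C)c1n[n:5]cc(-c2c(OC)cccc2OC)n1.[CH3:9][Br:8]>>O(c1cccc(OC)c1-c1nc(n[n+:5]([CH3:9])c1)N(Cc1nc(C)c(C)s1)C)C.[Br-:8]`: N5-C9 has to form and C9-Br8 has to break. N5 is one of three nitrogens in a six-membered ring, and C9 is the methyl carbon of the bromomethane. In the product C9 is bonded to N5, which bears a formal positive charge, and Br8 stands apart as bromide. The reactants are neutral; the products are a cation and an anion.

The change drawn is a halide displacement at carbon by the ring nitrogen of a pyridine-type ring.

A sceptic wants three things settled before accepting any figure for this step. How high is the saddle point? In which kind of energy is that height stated? And from which zero is it counted?

Here, numbers mean gas-phase electronic energy, counted from the separate molecules, unless noted. OrbMol v2 (a neural network potential) produced energies and geometries.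

The calculation gives the step a 24.0 kcal/mol barrier, in electronic energy, above the isolated molecules. Is that figure the whole answer? It holds the bare electronic energy alone, so the vibrations have to be brought in next. The treatment of low modes after Grimme gives each vibration an entropy between that of a harmonic oscillator and that of a free rotor, closer to the rotor the softer the vibration, while zero-point energy and enthalpy stay harmonic. On this footing the step has a 35.6 kcal/mol barrier, in free energy (low modes treated after Grimme, 1 atm and 298 K), above the separate molecules. On the scale of free energy, the barrier from the separated molecules is 11.6 kcal/mol above its value in electronic energy. The path was traced from a single starting conformer.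

Does one saddle point then carry one number for each kind of energy? That depends on the zero, and two partners offer a second one. With that zero, the step shows a 28.3 kcal/mol barrier, in electronic energy, above the complex of the two partners. Counting from the complex of both partners instead of the separate molecules puts 4.3 kcal/mol on the electronic barrier. The same saddle point also carries a 30.2 kcal/mol barrier, in free energy, above the complex of both partners. The potential stands in for ωB97M-V with def2-TZVPD.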